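`CC(C)(C)/[N:6]=[N:3]\[C:9](=O)[NH:2]N`

A tert-butyl group sits on N6 in the reactant `CC(C)(C)/[N:6]=[N:3]\[C:9](=O)[NH:2]N`, and N6 is joined by a double bond to N3. N3 carries the carbonyl carbon C9, whose other neighbours are the oxygen and N2; N2 bears one hydrogen and a terminal amino group. The product is `CC(C)(C)[N:6]([N:3]=[C:9]=O)[NH:2]N`. There the tert-butyl group is still on N6, the amino group is still on N2 and the oxygen is still on C9, but N2 now stands on N6, and C9 ends as the carbon of an isocyanate group. Read as a list of bonds, N2-N6 forms and N2-C9 breaks, while C9-N3 rises to a double bond and N6-N3 drops to a single bond. The reacting atoms N2, C9, N3 and N6 form a ring of four atoms at the transition state, and N2 is the atom that holds both the forming and the breaking bond. No atom outside these four changes its neighbours.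

What should such a shift cost, and how should it run? The forecaster reasoned that a four-membered transition state would be expensive. It thought the lone pair on N2 would let the attack on N6 resemble a nucleophilic addition. It argued that the step would trade a strong amide-like N2-C9 bond for a weak N2-N6 single bond and that the new isocyanate would not make up for the loss. A step uphill in this way should have a late transition state, with N2-C9 largely broken and N2-N6 largely made. The forecaster expected the carbonyl to make N6 electrophilic, so N2-N6 would start to form before N2-C9 gave way. Such a sequence was expected to make the path run in two stages. The forecaster judged that the cost of the ring, the lost amide-like stabilisation and the uphill balance would together fix the height of the barrier.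

The path itself can now be followed from the reactant end, and two definitions are needed for that. Barriers are counted from the minimum at the reactant end of the path; unless something else is named they are given in electronic energy, in the gas phase, at B3LYP-D3(BJ)/def2-SVP. By bond order is meant the Wiberg bond order in the IAO basis, by charge the IAO charge.

On the climb the place to look is N2, set between its old partner C9 and its new partner N6. In the calculation, at 25% of the stretch of the path in which the bonds change the electronic energy at B3LYP-D3(BJ)/def2-SVP in the gas phase is 40.9 kcal/mol above the minimum at the reactant end of the path, with N2-N6 at 2.20 Å (bond order 0.24), N2-C9 at 1.55 Å (0.84).

Next comes the summit of the climb, and its position is one question and its height another. Where along the stretch does it lie? The transition state comes at 42% of the stretch of the path in which the bonds change. The blind forecast that the transition state would be late does not hold: judged by how far the bond changes have come, the transition state is central.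

How high is it? The climb to that point comes out as a 45.8 kcal/mol barrier in electronic energy above the minimum at the reactant end of the path at B3LYP-D3(BJ)/def2-SVP in the gas phase. Beside it stands a 51.6 kcal/mol barrier in electronic energy above the minimum at the reactant end of the path at ωB97M-V/def2-TZVP//B3LYP-D3(BJ)/def2-SVP in the gas phase. For the height, the blind forecast of 42.0 kcal/mol for the barrier in electronic energy above the minimum at the reactant end of the path at B3LYP-D3(BJ)/def2-SVP in the gas phase lies 3.8 kcal/mol under the calculated value.

There remains the relation between the making of one bond and the breaking of the other. Do the two changes run together or one after the other? N2-N6 reaches half of its change at 42% of the stretch of the path in which the bonds change, and N2-C9 reaches half of its change at 55% of that stretch. As for the sequence, the blind forecast that N2-N6 would change before N2-C9 along the path has the numbers leaning in its favour: they put N2-N6 ahead, though not by enough on every measure for a firm call. The forecast that the path would run in two stages does not hold: along the path the bonds change in one stage.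

Beyond the transition state the same two distances at N2 are the thing to look at. Next in the computed path, at 74% of the stretch of the path in which the bonds change the electronic energy at B3LYP-D3(BJ)/def2-SVP in the gas phase is 36.6 kcal/mol above the minimum at the reactant end of the path, with N2-N6 at 1.56 Å (bond order 0.87), N2-C9 at 1.85 Å (0.39). The point at 74% of that stretch is not the path's end: its energy stands 23.8 kcal/mol above the minimum at the product end of the path. The calculation gives a 12.8 kcal/mol reaction energy in electronic energy between the minima at the two ends of the path at B3LYP-D3(BJ)/def2-SVP in the gas phase.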